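`c1ccc(-[c:2]2nc[cH:7][n:4][n:1]2)cc1.Cl[C:9]#[CH:8]`

Of the atoms that react in the triazine, C2 bears a phenyl group and C7 a hydrogen, while N1 and N4, bonded to each other, bear no substituent. In the alkyne, C9 bears a chlorine and C8 a hydrogen. The reaction as drawn is `c1ccc(-[c:2]2nc[cH:7][n:4][n:1]2)cc1.Cl[C:9]#[CH:8]>>Cl[c:9]1[c:2](-c2ccccc2)nc[cH:7][cH:8]1.[N:4]#[N:1]`. As drawn, from left to right, this step is a Diels-Alder reaction of a triazine or pyridazine with an alkyne in which dinitrogen leaves in the same kinetic step. From the saddle point the path followed at this level leads down to the aromatic ring and dinitrogen and passes the bicyclic adduct's geometry without stopping at a minimum.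

The left side holds two molecules. One is a phenyl-substituted triazine, whose six-membered ring has three carbons and three nitrogens and runs from C2 through N1, N4 and C7, then through an unlabelled carbon bearing hydrogen and an unlabelled nitrogen, back to C2. The other is chloroethyne, the alkyne of two carbons, C9 and C8. The right side also holds two molecules: a pyridine, with five carbons and one nitrogen in its six-membered ring, and dinitrogen, made up of N1 and N4. Two bonds are new on the product side, C2-C9 and C7-C8, and they link the two carbons of the alkyne into the ring. Two bonds are gone, C2-N1 and N4-C7. C9-C8 is drawn as a triple bond on the left and as a ring bond of the pyridine on the right; N1-N4 is drawn as a ring bond of the triazine on the left and as the triple bond of dinitrogen on the right. In the pyridine, the chlorine on C9 and the phenyl group on C2 stand on adjacent ring atoms, and the ring nitrogen is bonded to C2.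

Reaction energies are differences between the separate, relaxed molecules of the two sides; electronic energies in the gas phase are used throughout; the two levels differ in how the energy is computed, not in the structures: the geometries are those of B3LYP-D3(BJ)/def2-SVP. The reaction energy of this step is -102.0 kcal/mol at M06-2X/def2-TZVP, -103.8 kcal/mol at ωB97M-V/def2-TZVP: a shift of -1.8 kcal/mol. In this class, with 156 steps counted, the median shift is -1.3 kcal/mol, with eight of ten between -2.0 kcal/mol and -0.8 kcal/mol; this step, one of those counted, lies inside that span. For a further step of this class, the estimate of the reaction energy at ωB97M-V/def2-TZVP is the value at M06-2X/def2-TZVP less 1.3 kcal/mol, give or take 0.7 kcal/mol, as far as that span reaches from the median; what the margin covers is the shift's spread among the counted steps, not the error of either level. Worked on this step, -102.0 kcal/mol less 1.3 kcal/mol makes -103.3 kcal/mol, against -103.8 kcal/mol at ωB97M-V/def2-TZVP, 0.5 kcal/mol away, inside the margin.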